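Notes to self on the carbamate step. The forecaster could see the structures, the bonds that change, the level and the medium, and it could see no number from the calculation. The step as drawn: `[CH3:8][C:9]([O:2][C:5](N(c1oc(nn1)-c1ccccc1)c1nc2ccc(cc2s1)Cl)=[O:4])(C)C>>C[C:9](C)=[CH2:8].[OH:4][C:5](N(c1sc2c(n1)ccc(c2)Cl)c1oc(-c2ccccc2)nn1)=[O:2]`. In kind, the step is a loss of isobutene from a tert-butyl carbamate.

Reading the drawing: C5 carries O2, O4 and a nitrogen, and that nitrogen bears an oxadiazole ring with a phenyl group and a chlorobenzothiazole ring. O2 joins C5 to C9. C9 bears two methyl groups and C8, a third methyl carbon that holds H8. O4-H8 forms, C9-O2 breaks and C8-H8 breaks. C5-O4 turns into a single bond, O2-C5 becomes double, and C9-C8 turns into a double bond.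

The forecaster pictured a concerted cyclic elimination with C9-O2 stretching well ahead of the hydrogen transfer. It expected a transition state like a tight ion pair, with a cation-like C9 beside a carboxylate-like fragment. It reasoned that the methyl groups on C9 should stabilise the developing positive charge. The forecaster judged that the two electron-poor rings should draw the nitrogen lone pair away from the carbonyl. It reasoned that the departing fragment should then be a better leaving group, and that the barrier should drop. It also reasoned that O4 should be a weaker base toward H8, and that this should offset part of the gain. The forecaster expected a net reduction against an ordinary tert-butyl carbamate. It assumed that the activation entropy would change the free energy little. The forecaster pictured H8 in mid-flight between C8 and O4, with a stretched C8-H8 bond. It reasoned that the weakened base and the strong ion-pair character should leave H8 shared nearly evenly.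

Now the calculation. Both energies and geometries were obtained with OrbMol v2, which is a neural network potential. The potential was built to copy ωB97M-V in def2-TZVPD. Each electronic energy carries a correction from a small network taught on related steps at the potential's target DFT level. Counting starts at the minimum on the reactant side, with gas-phase free energy (low modes after Grimme, 298 K, 1 atm).

For this step the computation gives an activation barrier of 31.3 kcal/mol. The blind guess of 34.0 kcal/mol for the barrier lies 2.7 kcal/mol over the calculated value. The step as a whole has an energy change of 6.7 kcal/mol from start to end of the path, where the products remain together as one complex. The path began from one initial conformer.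

Then the geometry. Bond orders are Wiberg values, taken from GFN2-xTB. The reactant has C9-O2 of length 1.48 Å at the reactant end. The transition state has C9-O2 of length 2.31 Å at the transition state and a bond order of 0.13 for C9-O2. Around C5 the same structure shows a bond order of 1.41 for C5-O4 and a bond order of 1.49 for O2-C5. Between C9 and C8 it shows a bond order of 1.36 for C9-C8.

Now the hydrogen. In the reactant, C8 holds H8, with a C8-H8 separation of 1.09 Å at the path's start. The transition state has a bond order of 0.58 for C8-H8 in the transition structure and a C8-H8 distance of 1.22 Å at the transition state. The guess of 1.30 Å for C8-H8 is 0.08 Å longer than the calculated value.

On the oxygen side, the product has O4-H8 of length 0.98 Å at the product end. The transition state has a bond order of 0.23 for O4-H8 at the saddle and an O4-H8 distance of 1.48 Å at the saddle. The forecast of 1.32 Å for O4-H8 is 0.16 Å shorter than the calculated value. The thermal terms stem from the uncorrected potential.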